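`C[C:9]1=[N+:7]([O-:5])CCC1.FC(F)(F)[N:3]=[CH2:2]`

Which bonds have to be made and broken, C9-C2 and O5-N3 among them, in `C[C:9]1=[N+:7]([O-:5])CCC1.FC(F)(F)[N:3]=[CH2:2]>>C[C@@:9]12CCC[N:7]1[O:5][N:3](C(F)(F)F)[CH2:2]2`? As drawn, from left to right, this step is a 1,3-dipolar cycloaddition of a nitrone to an imine. This way round is one of two ways in which these two partners could add; calculation alone does not settle which way such partners take in an experiment.

What is the nitrone? It is `C[C:9]1=[N+:7]([O-:5])CCC1`, a five-membered ring of N7, C9 and three methylene carbons. C9 carries a methyl group and a double bond to N7. N7 carries the formal positive charge and is bonded to O5, which carries the formal negative charge. And the imine? It is `[CH2:2]=[N:3]C(F)(F)F`, with a methylene end at C2, a double bond from C2 to N3, and the trifluoromethyl group on N3.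

Which atoms meet? C9 of the nitrone meets C2 of the imine, and O5 meets N3: C9-C2 forms and O5-N3 forms. You break no bond outright here. C9-N7 drops to a single bond, and C2-N3 drops to a single bond.

What is new in `C[C@@:9]12CCC[N:7]1[O:5][N:3](C(F)(F)F)[CH2:2]2`? A second five-membered ring, made of C9, N7, O5, N3 and C2, shares C9-N7 with the original ring. C9 now bears the methyl group, N7, C2 and a ring methylene carbon, N3 bears O5, C2 and the trifluoromethyl group, and both formal charges are gone.

B3LYP-D3(BJ)/def2-SVP for energies, geometries and harmonic frequencies alike, ideal gases at 298.15 K and 1 atm each; in this class two molecules meet at the saddle point, and barriers count from the separated molecules. A free energy of activation holds more than the electronic barrier: the changes in zero-point energy and thermal enthalpy, and the entropy change times minus the temperature. On this step a correction of +15.6 kcal/mol links the electronic barrier, 10.7 kcal/mol, to the barrier in free energy, 26.3 kcal/mol. +14.6 kcal/mol is the entropy term by itself: where two molecules moved and turned freely, one unit does so at the saddle point, and the rest has become vibration. 65 steps counted for the class: a median correction of +15.0 kcal/mol, four in five between +14.4 kcal/mol and +15.8 kcal/mol; this step's correction lies inside that range. An estimate for a further step of the class: its electronic barrier and 15.0 kcal/mol on top, give or take 0.8 kcal/mol; at least four counted steps in five bear that out. For this step the sum is 25.7 kcal/mol, the computed barrier 26.3 kcal/mol: a gap of 0.6 kcal/mol, inside the margin.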